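`C[SiH:8](C)[CH2:4]/[CH:2]=[CH:7]/c1cccc(Cl)c1`

Start with the groups on the drawing. The silicon atom Si8 carries two methyl groups and a hydrogen, and it sits on the methylene carbon C4. C4 is joined to C2, C2 is double-bonded to C7, and C7 carries the benzene ring with its chlorine. The whole step is drawn as `C[SiH:8](C)[CH2:4]/[CH:2]=[CH:7]/c1cccc(Cl)c1>>C[SiH:8](C)[C@@H:7](c1cccc(Cl)c1)[CH:2]=[CH2:4]`. On the right, Si8 sits on C7, next to the ring, and C4 is the end of a terminal double bond. So Si8-C7 forms and Si8-C4 breaks. In the same step, C4-C2 rises to a double bond and C2-C7 drops to a single bond. The step drawn here, read from left to right, is a 1,3-silyl shift of an allylsilane.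

Anyone planning to work with this compound asks how high the barrier is. But which number is meant when that barrier is quoted? What happens when the same structures go to another method, and what does a solvent do to the figure?

To keep the numbers straight, energies are given in electronic energy at ωB97M-V/def2-TZVP//B3LYP-D3(BJ)/def2-SVP in the gas phase, unless something else is named, and a barrier is counted from the reactant at its lowest located minimum. For this shift the calculation arrives at a 47.3 kcal/mol barrier in electronic energy above the reactant at its lowest located minimum at ωB97M-V/def2-TZVP//B3LYP-D3(BJ)/def2-SVP in the gas phase.

Now keep the structures fixed and change only the method. Side by side, the barrier in electronic energy above the reactant at its lowest located minimum in the gas phase, always with the saddle point and the minima on both sides as optimised at B3LYP-D3(BJ)/def2-SVP, comes to 47.6 kcal/mol at B3LYP-D3(BJ)/def2-SVP, 46.5 kcal/mol at M06-2X/6-311+G(d,p), 45.8 kcal/mol at PBE0-D3(BJ)/def2-SVP, 48.6 kcal/mol at ωB97X-D/def2-TZVP and 47.3 kcal/mol at ωB97M-V/def2-TZVP. Three of those figures can be held against the one from the geometry's own method. For the first, in electronic energy in the gas phase, the change from B3LYP-D3(BJ)/def2-SVP to M06-2X/6-311+G(d,p)//B3LYP-D3(BJ)/def2-SVP lowers the barrier, counted from the reactant at its lowest located minimum, by 1.1 kcal/mol. For the second, in electronic energy in the gas phase, the change from B3LYP-D3(BJ)/def2-SVP to PBE0-D3(BJ)/def2-SVP//B3LYP-D3(BJ)/def2-SVP lowers the barrier, counted from the reactant at its lowest located minimum, by 1.8 kcal/mol. For the third, in electronic energy in the gas phase, the change from B3LYP-D3(BJ)/def2-SVP to ωB97X-D/def2-TZVP//B3LYP-D3(BJ)/def2-SVP moves the barrier, counted from the reactant at its lowest located minimum, by 1.0 kcal/mol, which counts as about the same.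

Last comes the surrounding medium, with two models for each of two solvents. Starting with one solvent, going from the gas phase to a conductor-like polarizable continuum model of acetonitrile at B3LYP-D3(BJ)/def2-SVP, in electronic energy, lowers the barrier, counted from the reactant at its lowest located minimum, by 1.5 kcal/mol. For the second model of that solvent, going from the gas phase to the SMD (solvation model based on density) continuum model of acetonitrile at B3LYP-D3(BJ)/def2-SVP, in electronic energy, lowers the barrier, counted from the reactant at its lowest located minimum, by 1.3 kcal/mol. Turning to the other solvent, going from the gas phase to a conductor-like polarizable continuum model of toluene at B3LYP-D3(BJ)/def2-SVP, in electronic energy, moves the barrier, counted from the reactant at its lowest located minimum, by 0.8 kcal/mol, which counts as about the same. For its second model, going from the gas phase to the SMD (solvation model based on density) continuum model of toluene at B3LYP-D3(BJ)/def2-SVP, in electronic energy, moves the barrier, counted from the reactant at its lowest located minimum, by 0.1 kcal/mol, which counts as about the same.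

That brings us to where the step leads, with silicon on C7 and the double bond between C2 and C4. The step has a reaction energy of 5.3 kcal/mol in electronic energy between the minima at the two ends of the path at B3LYP-D3(BJ)/def2-SVP in the gas phase. It has a reaction energy of 3.9 kcal/mol in electronic energy between the minima at the two ends of the path at ωB97M-V/def2-TZVP//B3LYP-D3(BJ)/def2-SVP in the gas phase.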